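Reading the reaction `[CH-:7]=[NH2+:8].CO/C(N)=[CH:3]/C>>CO/C(N)=[C:3](/C)[CH2:7][NH2:8]` the way a synthetic chemist reads a scheme, the bonds to make are C7-H3 and C7-C3, and the bond to break is C3-H3. Steps of two public data sets, computed anew, with the same pattern of forming, breaking and order-changing bonds between the same elements make up its class.

The small partner, `[CH-:7]=[NH2+:8]`, has two heavy atoms joined by a double bond. C7 carries a formal negative charge and one hydrogen of its own; N8 carries a formal positive charge and two hydrogens. The two charges cancel, so the molecule is neutral overall.

The other partner, `C/[CH:3]=C(\N)OC`, is built on a carbon-carbon double bond and has no formal charges. Its reacting end is C3, which bears a methyl group and the hydrogen H3. The other end of that double bond is an unlabelled carbon bearing a methoxy group and an amino group, and those two groups take part in none of the bond changes.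

C3-H3 breaks and H3 goes over to C7 as the new C7-H3 bond. C7-C3 forms in the same step, putting C7 on C3 in the place that H3 held. C7-N8 drops to a single bond. The hydrogen already on C7 stays there, and so do the two on N8. At the saddle point C7, H3 and C3 form a three-membered ring, and C7-N8 lies outside that ring.

The product, `CO/C(N)=[C:3](/C)[CH2:7][NH2:8]`, is new at C3: this carbon keeps its double bond and its methyl group and now bears an aminomethyl group. C7 is a methylene carbon between C3 and N8, and N8 is a neutral amino nitrogen.

Geometries from B3LYP-D3(BJ)/def2-SVP; on them electronic energies in the gas phase, barriers from the separated molecules. This step's barrier is 27.2 kcal/mol at M06-2X/def2-TZVP and 27.8 kcal/mol at ωB97M-V/def2-TZVP: it moves by +0.6 kcal/mol. Eight of ten of the 48 steps of its class computed alike show a move between +0.1 kcal/mol and +1.9 kcal/mol, with a median of +1.0 kcal/mol: this step lies inside that span. The barrier at M06-2X/def2-TZVP with the class's median added came within 0.9 kcal/mol of the barrier at ωB97M-V/def2-TZVP in eight of ten or more of these steps: allow for as much on a next step of the class. For this step too the sum came within the allowance: 28.2 kcal/mol, 0.4 kcal/mol from its barrier at ωB97M-V/def2-TZVP; taken as it is, the barrier at M06-2X/def2-TZVP misses that at ωB97M-V/def2-TZVP by 0.6 kcal/mol; this step is itself among the 48 steps counted.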